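Start with what the forecaster could see: the structures, the bonds that change, the level and the medium. What it could not see was any number of the calculation. You get the same view now: `N#C[C:5]1=[C:7](c2ccccc2F)[C@H:2]2O[C@@H:4]1[CH:1]=[CH:9]2>>N#C[c:5]1[c:7](-c2ccccc2F)[cH:2]o[cH:4]1.[CH:9]#[CH:1]`.

As drawn, from left to right, this step is a retro-Diels-Alder loss of an alkyne from a 7-oxanorbornadiene to a furan.

What can you read off the drawing? An oxygen atom bridges C2 and C4. C2 is bonded to C7, C4 is bonded to C5, and a double bond joins C5 and C7. The cyano group stands on C5 and the fluorophenyl group on C7. On the other side of the molecule, C9 is bonded to C2 and C1 to C4, and a double bond joins C1 and C9.

Which bonds must go? C2-C9 and C4-C1, the two single bonds that tie the C1-C9 unit to the bridgeheads. Now count what stays. The oxygen keeps its bonds to C2 and C4 in the furan. C1 and C9 leave as the alkyne, joined by a triple bond.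

What would you have said from here? The forecaster reasoned that the forming furan ring and the split into two molecules should make the step strongly downhill. It reasoned that such a driving force should keep the transition state from being late. The forecaster judged that six electrons must reorganize and two strong carbon-carbon single bonds must stretch, and that the transition state would not be very early either. The forecaster concluded that the transition state would be central.

And the two breaking bonds? The forecaster argued that the cyano group on C5 should help C4-C1 lengthen a little, and that C2-C9 would stay somewhat shorter.

How high should the climb be? The forecaster reasoned that losing an alkyne should be costly, since the alkyne fragment is high in energy. It thought that the furan product would bring that cost down. It guessed one number for the barrier and one length for each breaking bond.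

Now to the calculation. How far does C2-C9 stretch? The optimised structures have C2-C9 at 1.54 Å at the reactant end of the path and C2-C9 at 2.16 Å at the transition state. The forecast of 2.12 Å for C2-C9 is 0.04 Å shorter than the calculated value and counts as a hit.

And C4-C1? Here the calculation has C4-C1 at 1.55 Å at the reactant end of the path and C4-C1 at 2.16 Å at the transition state. The forecast of 2.18 Å for C4-C1 is 0.02 Å longer than the calculated value and counts as a hit.

Lengths are one measure, and for the electrons you need another: the bond orders are of Wiberg's kind, in the IAO basis and the charges are IAO charges, at B3LYP-D3(BJ)/def2-SVP.

Do the two bonds move as a pair? Along the path C2-C9 and C4-C1 change together, and the path has a single stage.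

What is left of them at the top of the pass? You find a bond order of 0.38 for C2-C9 at the transition state and a bond order of 0.39 for C4-C1. Now look around the ring that becomes the furan. The same structure carries a bond order of 1.28 for C2-C7 and a bond order of 1.25 for C5-C4. Beside these stand a bond order of 1.38 for C7-C5 and a bond order of 2.50 for C1-C9.

How far along does that put the step? The two breaking bonds have made 61% of their change in bond order on average. The blind forecast that the transition state would be central does not hold: the saddle point is late.

What about the charges on the carbons that part company? At one end of the departing unit you have -0.16 e on C1 at the reactant end of the path and -0.21 e on C1 at the transition state. At its other end you have -0.15 e on C9 at the reactant end of the path and -0.20 e on C9 at the transition state. The bridgeheads carry 0.08 e on C2 at the reactant end of the path and 0.06 e on C2 at the transition state, and on the far side 0.09 e on C4 at the reactant end of the path and 0.07 e on C4 at the transition state.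

That leaves the height of the climb. The level is ωB97M-V/def2-TZVP//B3LYP-D3(BJ)/def2-SVP in the gas phase and the energies are given in free energy (low modes after Grimme, 1 M), unless something else is named; a barrier is counted from the minimum at the reactant end of the path.

What does a surrounding medium do to it? Two continuum treatments of one solvent come in here. Going from the gas phase to a conductor-like polarizable continuum model of toluene at B3LYP-D3(BJ)/def2-SVP, in electronic energy, moves the barrier, counted from the reactant at its lowest located minimum, by 0.1 kcal/mol, which counts as about the same. Going from the gas phase to the SMD (solvation model based on density) continuum model of toluene at B3LYP-D3(BJ)/def2-SVP, in electronic energy, raises the barrier, counted from the reactant at its lowest located minimum, by 1.8 kcal/mol. The other solvent gets the same two treatments. Going from the gas phase to a conductor-like polarizable continuum model of acetonitrile at B3LYP-D3(BJ)/def2-SVP, in electronic energy, moves the barrier, counted from the reactant at its lowest located minimum, by 0.3 kcal/mol, which counts as about the same. Going from the gas phase to the SMD (solvation model based on density) continuum model of acetonitrile at B3LYP-D3(BJ)/def2-SVP, in electronic energy, raises the barrier, counted from the reactant at its lowest located minimum, by 1.5 kcal/mol.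

Now the height itself, across the methods. With the saddle point and the minima on both sides kept as optimised at B3LYP-D3(BJ)/def2-SVP, the barrier in free energy (low modes after Grimme, 1 M) above the minimum at the reactant end of the path in the gas phase comes to 35.3 kcal/mol at B3LYP-D3(BJ)/def2-SVP, 37.4 kcal/mol at B3LYP-D3(BJ)/6-31G(d), 36.4 kcal/mol at M06-2X/6-311+G(d,p), 40.5 kcal/mol at ωB97X-D/def2-TZVP and 39.4 kcal/mol at ωB97M-V/def2-TZVP. The blind forecast of 32.0 kcal/mol for the barrier in free energy (low modes after Grimme, 1 M) above the minimum at the reactant end of the path at ωB97M-V/def2-TZVP//B3LYP-D3(BJ)/def2-SVP in the gas phase lies 7.4 kcal/mol under the calculated value.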